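`[CH:1]#[N+:9][CH2-:2].C1CC1[CH:3]=[CH2:7]>>C1CC1[C@@H:3]1[CH2:2][N:9]=[CH:1][CH2:7]1`

`[CH:1]#[N+:9][CH2-:2].N#CC[CH:3]=[CH2:7]>>N#CC[C@@H:3]1[CH2:2][N:9]=[CH:1][CH2:7]1`

Each of the two reactions drawn here, read from left to right, is a 1,3-dipolar cycloaddition of a nitrile ylide to an alkene.

The single change between the two structures is the group on C3 of the alkene: a three-membered carbon ring in the cyclopropyl member, a methylene carrying a cyano group in the cyanomethyl member. The nitrile ylide is the same molecule in both, with the methine carbon C1 and the methylene carbon C2 each bonded to the central nitrogen N9; the formal charges are positive on N9 and negative on C2. The alkene is terminal, with C7 as its methylene end. Two bonds form, C1-C7 and C2-C3, and no bond breaks as drawn; C7-C3 drops to a single bond, and C1-N9 from a triple to a double bond. The changed group stands directly on an atom that gains a bond. Each product is a five-membered ring of C3, C2, N9, C1 and C7, with a carbon-nitrogen double bond at N9 and a stereocentre at C3.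

At 1.0 kcal/mol or less a gap counts as too close to call; either member's barrier starts from the separated molecules; every barrier below is computed at B3LYP-D3(BJ)/def2-SVP in the gas phase; one set of geometries, from B3LYP-D3(BJ)/def2-SVP, serves both kinds of energy, and the harmonic frequencies come from there too; a zero-point-corrected energy holds the electronic energy and the zero-point energy of the harmonic vibrations. For the cyclopropyl member the barrier in electronic energy is 6.2 kcal/mol, for the cyanomethyl member it is 3.2 kcal/mol; the cyanomethyl member's is the lower by 3.0 kcal/mol. In the zero-point-corrected energy the calculation gives 7.6 kcal/mol for the cyclopropyl member and 4.7 kcal/mol for the cyanomethyl member: the two lie 2.9 kcal/mol apart, and the cyanomethyl member has the lower barrier. Between electronic energy and the zero-point-corrected energy the two barriers move by +1.4 kcal/mol (the cyclopropyl member) and +1.5 kcal/mol (the cyanomethyl member); the gap between the two, counted as the cyanomethyl member's barrier less the cyclopropyl member's, changes from -3.0 kcal/mol to -2.9 kcal/mol, by 0.1 kcal/mol. Over 84 counted pairs, made of 96 reactions of this class, a barrier's move has a median size of 1.3 kcal/mol, a gap's move one of 0.1 kcal/mol, and eight of ten gaps move by no more than 0.3 kcal/mol; of the 57 pairs whose gap is called in electronic energy, the order in the zero-point-corrected energy is the same in 56, the reverse in none and too close to call in 1; this pair is one of those counted. When a further pair of the class is taken up, what the gap is in electronic energy serves as the estimate in the zero-point-corrected energy, and eight of ten stay within 0.3 kcal/mol of that; against a gap's 0.1 kcal/mol, a barrier's own median move is 1.3 kcal/mol: twice as much or more; the 0.3 kcal/mol comes from the spread of the gaps' moves and says nothing of the error of the harmonic treatment. This pair's own move of the gap, 0.1 kcal/mol, lies within the 0.3 kcal/mol that covers eight cases of ten; the order of the two holds, with the cyanomethyl member the lower in electronic energy as in the zero-point-corrected energy.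

How often such an estimate holds was counted on some computed cases of the class; for further cases it may hold less often.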